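A: Look at the left side of `COc1nc[c:6]([N:7]=[N+:4]=[N-:9])[n:3][cH:5]1>>COc1nc[c:6]2[n:3]([cH:5]1)[n:9][n:4][n:7]2`. The azide group sits on C6 through N7, and the ring nitrogen N3 stands next to C6. C5 carries a hydrogen and is bonded to N3, and the methoxy group stands on the ring carbon beside C5.

B: Which bond has to form?

A: N3-N9 forms, joining the far end of the azide to the ring nitrogen. The product carries a five-membered ring fused to the six-membered one. The step drawn here, read from left to right, is an azide-tetrazole ring closure.

B: What would one expect from the structures alone?

A: The forecaster reasoned that the azide must bend into place and that the new bond should compensate for that along the path. The forecaster argued that the electron-poor ring would make N3 a weaker nucleophile and raise the barrier. The methoxy group was thought to offset part of that effect by weak donation.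

B: And the end of the step?

A: The forecaster expected the two forms to lie close in energy, with the fused ring slightly below the azide. It reasoned that the electron-poor ring should destabilise the positive charge on the bridgehead nitrogen.

B: Then let us have the energies.

A: Unless something else is named, an energy here is an electronic energy at ωB97M-V/def2-TZVP on geometries from B3LYP-D3(BJ)/def2-SVP in the gas phase, and a barrier is counted from the reactant at its lowest located minimum. The calculation arrives at a 22.7 kcal/mol barrier in electronic energy above the reactant at its lowest located minimum at ωB97M-V/def2-TZVP//B3LYP-D3(BJ)/def2-SVP in the gas phase. The blind forecast of 18.0 kcal/mol for the barrier in electronic energy above the reactant at its lowest located minimum at ωB97M-V/def2-TZVP//B3LYP-D3(BJ)/def2-SVP in the gas phase came out 4.7 kcal/mol too low.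

B: What happens as we go beyond the bare electronic energy?

A: First comes a 22.1 kcal/mol barrier in electronic energy with zero-point energy above the reactant at its lowest located minimum at ωB97M-V/def2-TZVP//B3LYP-D3(BJ)/def2-SVP in the gas phase. Next comes a 21.5 kcal/mol barrier in enthalpy above the reactant at its lowest located minimum at ωB97M-V/def2-TZVP//B3LYP-D3(BJ)/def2-SVP in the gas phase. The step then shows a 23.0 kcal/mol barrier in free energy (harmonic, 1 atm) above the reactant at its lowest located minimum at ωB97M-V/def2-TZVP//B3LYP-D3(BJ)/def2-SVP in the gas phase.

B: How are the soft vibrations handled?

A: In Grimme's treatment each vibration's entropy lies between that of a harmonic oscillator and that of a free rotor, the softer vibration sitting closer to the rotor, while zero-point energy and enthalpy stay harmonic. That treatment gives a 22.8 kcal/mol barrier in free energy (low modes after Grimme, 1 atm) above the reactant at its lowest located minimum at ωB97M-V/def2-TZVP//B3LYP-D3(BJ)/def2-SVP in the gas phase.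

B: And the standard state?

A: Changing it brings a 23.0 kcal/mol barrier in free energy (harmonic, 1 M) above the reactant at its lowest located minimum at ωB97M-V/def2-TZVP//B3LYP-D3(BJ)/def2-SVP in the gas phase and a 22.8 kcal/mol barrier in free energy (low modes after Grimme, 1 M) above the reactant at its lowest located minimum at ωB97M-V/def2-TZVP//B3LYP-D3(BJ)/def2-SVP in the gas phase.

B: Is there another place to start the count?

A: The minimum at the reactant end of the path is a starting point of its own, and from there the step has a 22.7 kcal/mol barrier in electronic energy above the minimum at the reactant end of the path at ωB97M-V/def2-TZVP//B3LYP-D3(BJ)/def2-SVP in the gas phase.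

B: Where does the step lead?

A: The calculation has a reaction energy in electronic energy between the minima at the two ends of the path at ωB97M-V/def2-TZVP//B3LYP-D3(BJ)/def2-SVP in the gas phase that comes to -0.5 kcal/mol. The step also shows a reaction energy in electronic energy between the separate, relaxed molecules of the two sides at ωB97M-V/def2-TZVP//B3LYP-D3(BJ)/def2-SVP in the gas phase that comes to -0.5 kcal/mol. The geometry calculation contributes a reaction energy in electronic energy between the minima at the two ends of the path at B3LYP-D3(BJ)/def2-SVP in the gas phase that comes to 5.2 kcal/mol. The blind forecast of -3.0 kcal/mol for the reaction energy in electronic energy between the separate, relaxed molecules of the two sides at ωB97M-V/def2-TZVP//B3LYP-D3(BJ)/def2-SVP in the gas phase came out 2.5 kcal/mol too low.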